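What does one bromine atom on the end of a diene change when that diene closes a six-membered ring with an aldehyde?

Start with the bromo member as drawn: `Br/[CH:7]=[CH:4]/[CH:2]=[CH2:1].c1cc(C[CH:6]=[O:5])ccn1>>Br[C@@H:7]1[CH:4]=[CH:2][CH2:1][C@@H:6](Cc2ccncc2)[O:5]1`. The hydrogen member carries hydrogen in that spot: `[CH2:1]=[CH:2][CH:4]=[CH2:7].c1cc(C[CH:6]=[O:5])ccn1>>c1cc(C[C@@H:6]2[CH2:1][CH:2]=[CH:4][CH2:7][O:5]2)ccn1`. Both use one aldehyde, `[O:5]=[CH:6]Cc1ccncc1`, whose carbonyl carbon is C6 and whose oxygen is O5, with a pyridine ring attached through the methylene beside C6. Reading along the four diene carbons gives C1, C2, C4 and C7. Two bonds form: C1-C6 joins one end of the diene to the aldehyde carbon, and C7-O5 joins the other end to the aldehyde oxygen. In the same step C2-C4 rises to a double bond, C1-C2 and C4-C7 each drop to a single bond, and C6-O5 drops to a single bond.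

The one change in the structure sits on C7. That atom is one end of a new bond, so the bromine stands directly on a reacting carbon, while C1 at the opposite end of the diene carries plain hydrogens in both members. Several questions are open. What happens to the barrier? How far has each new bond come at the transition state? Where does the step end?

The setting, unless another is named: electronic energy, ωB97M-V/def2-TZVP//B3LYP-D3(BJ)/def2-SVP, the gas phase, with a barrier measured from the separated molecules. The barrier comes first. From the hydrogen member to the bromo member the barrier in electronic energy above the separated molecules at ωB97M-V/def2-TZVP//B3LYP-D3(BJ)/def2-SVP in the gas phase goes down by 1.4 kcal/mol, from 24.4 kcal/mol to 23.0 kcal/mol.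

Now the transition states. Bond orders are Wiberg bond orders in the IAO basis and charges are IAO charges, at B3LYP-D3(BJ)/def2-SVP. Each has its reacting atoms in a ring of six atoms, and each is exo. The bromine stands on C7. The bond to look at next is C7-O5. How far has it come in each member? The share of its change in bond order that C7-O5 has made at the transition state of the hydrogen member, 36%, is larger than that at the transition state of the bromo member, 30%. And what charge sits on C7, the atom that carries the change? The charge on C7 at the transition state of the hydrogen member, -0.12 e, is more negative than that at the transition state of the bromo member, -0.06 e. Moving away from the bromine, to C1-C6 and the atoms around it, the two members are about the same in the share of its change in bond order that C1-C6 has made, the charge on C1, the charge on C6 and the charge on O5, all at the transition state.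

Inside the bromo member, the two new bonds can be set against each other: at the transition state of the bromo member, C1-C6 is further along than C7-O5. Where does each transition state sit on its path? The transition state is central in both members.

Where does the step end? The bromo product keeps the bromine on C7, now bonded to C4 and to the ring oxygen O5. The reaction energy in electronic energy between the separate, relaxed molecules of the two sides at ωB97M-V/def2-TZVP//B3LYP-D3(BJ)/def2-SVP in the gas phase for the bromo member, -35.0 kcal/mol, is lower than that for the hydrogen member, -29.0 kcal/mol.

And the barriers from the method that produced the geometries? The barrier in electronic energy above the separated molecules at B3LYP-D3(BJ)/def2-SVP in the gas phase for the hydrogen member, 18.5 kcal/mol, and that for the bromo member, 17.5 kcal/mol, are about the same.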